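We start at the left of the board, with `C[C:7]#[N+:6][N-:2][C:1](C(F)(F)F)=[O:9]`. C7 carries a methyl group and is drawn with a triple bond to N6, which bears a formal plus charge. N2, next along, bears a formal minus charge and is joined to C1. C1 carries a trifluoromethyl group and is drawn with a double bond to O9. So the two ends of this chain are C7 and O9, with N6, N2 and C1 between them. On the right of the board stands `C[c:7]1[n:6][n:2][c:1](C(F)(F)F)[o:9]1`, and there we read a five-membered ring.

As drawn, from left to right, this step is a ring closure of an N-acyl nitrile imine to a 1,3,4-oxadiazole.

Let us list what has to change. C7-O9 forms, and it is the one new bond in the drawing; nothing leaves the molecule. With the double bonds of the ring placed in the usual way, C1-O9 drops to a single bond and N2-C1 rises to a double bond, while C7-N6 goes from triple to double. The methyl group stays on C7 and the trifluoromethyl group stays on C1, so both groups end up on ring carbons.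

That leaves us several open questions. How far apart are C7 and O9 at the saddle point? How much of the new bond exists there, and what has happened to the old ones? Does charge shift at either end of the new bond? How high is the climb, and where does the step end?

Take the distance. The optimised structure has C7-O9 at 2.29 Å at the transition state, set against C7-O9 at 1.36 Å at the product end of the path.

For the bonds themselves we need a convention: by bond order is meant the Wiberg bond order in the IAO basis, by charge the IAO charge, at B3LYP-D3(BJ)/def2-SVP. The new ring bond shows a bond order of 0.22 for C7-O9 at the transition state, and C7-O9 has covered 16% of the way to its product bond order. Now the bonds already in place along the chain. Here we read a bond order of 2.29 for C7-N6, a bond order of 1.61 for C1-O9 and a bond order of 1.30 for N2-C1.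

Where on the path does that put the saddle point? The saddle point is early, and along the path the bonds change in one stage.

Next, the two ends of the new bond. On the carbon side we place C7 with a charge of 0.13 e at the reactant end of the path beside C7 with a charge of 0.22 e at the transition state. On the oxygen side we place O9 with a charge of -0.45 e at the reactant end of the path beside O9 with a charge of -0.45 e at the transition state.

Now the energies. The level is M06-2X/def2-TZVP//B3LYP-D3(BJ)/def2-SVP in the gas phase and the energies are given in free energy (harmonic, 1 atm), unless something else is named; a barrier is counted from the minimum at the reactant end of the path. For the climb to the saddle point, the calculation gives a barrier in free energy (harmonic, 1 atm) above the minimum at the reactant end of the path at M06-2X/def2-TZVP//B3LYP-D3(BJ)/def2-SVP in the gas phase that comes to 10.1 kcal/mol.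

What does a continuum around the molecule do to that climb? Going from the gas phase to the SMD (solvation model based on density) continuum model of acetonitrile at B3LYP-D3(BJ)/def2-SVP, in electronic energy, raises the barrier, counted from the minimum at the reactant end of the path, by 1.8 kcal/mol. With the other medium, going from the gas phase to the SMD (solvation model based on density) continuum model of toluene at B3LYP-D3(BJ)/def2-SVP, in electronic energy, raises the barrier, counted from the minimum at the reactant end of the path, by 1.6 kcal/mol.

And where does the step end? The path closes with a reaction energy in free energy (harmonic, 1 atm) between the minima at the two ends of the path at M06-2X/def2-TZVP//B3LYP-D3(BJ)/def2-SVP in the gas phase that comes to -28.5 kcal/mol.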